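Look first at the two molecules as you would draw them. In `N[CH:4]=[O:6]`, C4 carries an amino group and a hydrogen and is double-bonded to O6. In `CC[CH:2](C)[NH2:3]`, C2 carries a methyl group, an ethyl group and the hydrogen H2, and it is bonded to N3, whose two hydrogens include H3.

Which atoms give up hydrogen? Set the reactants beside the products `N[CH2:4][OH:6]` and `[H]/[N:3]=[C:2](/C)CC` and you can read it off: C2 loses H2 to C4, and N3 loses H3 to O6. So C4-H2 and O6-H3 form, while H2-C2 and H3-N3 break. C2-N3 rises to a double bond, and C4-O6 drops to a single bond. All of this belongs to the same step, and at its saddle point the reacting atoms form a ring of six atoms.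

The saddle point and the minima on both sides were optimised at B3LYP-D3(BJ)/def2-SVP in gas phase. Every other level you meet here is a single point on those geometries. How high is this saddle point, then, and how far does the number differ from level to level? You need one convention before any energy: barriers are counted from the separated molecules; unless something else is named they are given in electronic energy, in the gas phase, at B3LYP-D3(BJ)/def2-SVP.

Take the shifts in turn. With the basis set kept, set against B3LYP-D3(BJ)/def2-SVP, B3LYP/def2-SVP//B3LYP-D3(BJ)/def2-SVP raises the barrier, counted from the separated molecules, by 5.6 kcal/mol, both in electronic energy in the gas phase. Now both functional and basis set are new: set against B3LYP-D3(BJ)/def2-SVP, M06-2X/def2-TZVP//B3LYP-D3(BJ)/def2-SVP raises the barrier, counted from the separated molecules, by 6.4 kcal/mol, both in electronic energy in the gas phase. Then comes a further functional on that same basis set: set against B3LYP-D3(BJ)/def2-SVP, ωB97M-V/def2-TZVP//B3LYP-D3(BJ)/def2-SVP raises the barrier, counted from the separated molecules, by 7.5 kcal/mol, both in electronic energy in the gas phase.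

And the barriers themselves? On the geometries optimised at B3LYP-D3(BJ)/def2-SVP, the saddle point's and those of the minima on both sides, the barrier in electronic energy above the separated molecules in the gas phase comes to 38.1 kcal/mol at B3LYP-D3(BJ)/def2-SVP, 43.7 kcal/mol at B3LYP/def2-SVP, 44.5 kcal/mol at M06-2X/def2-TZVP and 45.6 kcal/mol at ωB97M-V/def2-TZVP.

What separates the two sides of the step? Start with the level of the geometries, where the calculation arrives at a reaction energy in electronic energy between the separate, relaxed molecules of the two sides at B3LYP-D3(BJ)/def2-SVP in the gas phase that comes to 21.4 kcal/mol. In the same order of levels, next stands a reaction energy in electronic energy between the separate, relaxed molecules of the two sides at B3LYP/def2-SVP//B3LYP-D3(BJ)/def2-SVP in the gas phase that comes to 21.1 kcal/mol. Then you have a reaction energy in electronic energy between the separate, relaxed molecules of the two sides at M06-2X/def2-TZVP//B3LYP-D3(BJ)/def2-SVP in the gas phase that comes to 17.4 kcal/mol. The list closes with a reaction energy in electronic energy between the separate, relaxed molecules of the two sides at ωB97M-V/def2-TZVP//B3LYP-D3(BJ)/def2-SVP in the gas phase that comes to 18.5 kcal/mol.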